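`[CH2:6]=[CH:8][CH:4]=[CH2:2].C[N:3]=[O:9]`

We begin with what has to change on the board. C6-N3 forms and C2-O9 forms, one new bond from each end of the diene to the nitrogen and the oxygen of the partner. C6-C8, C4-C2 and N3-O9 each drop to a single bond, and C8-C4 rises to a double bond. We write the parent reaction out in full: `[CH2:6]=[CH:8][CH:4]=[CH2:2].C[N:3]=[O:9]>>C[N:3]1[CH2:6][CH:8]=[CH:4][CH2:2][O:9]1`. The product `CN1CC=CCO1` carries a ring of six atoms. We take the endo transition state in each of the two reactions.

Now we make one change. The hydrogen member starts from the diene `[CH2:6]=[CH:8][CH:4]=[CH2:2]`, and the acetoxy member starts from the diene `[CH2:6]=[CH:8]/[CH:4]=[CH:2]/OC(C)=O`, with an acetoxy group in place of a hydrogen on C2. The partner `C[N:3]=[O:9]` stays as it is. C2 is itself a reacting atom: it is the carbon of the new C2-O9 bond. C6 stands at the opposite end of the diene. What happens to the barrier when the group goes on? What happens at C2-O9, right where the group sits? And what happens at C6-N3?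

We take the barrier up to begin with. Unless something else is named, an energy here is an electronic energy at ωB97M-V/def2-TZVP on geometries from B3LYP-D3(BJ)/def2-SVP in the gas phase, and a barrier is counted from the separated molecules. In the calculation, from the hydrogen member to the acetoxy member the barrier in electronic energy above the separated molecules at ωB97M-V/def2-TZVP//B3LYP-D3(BJ)/def2-SVP in the gas phase goes down by 1.2 kcal/mol, from 13.8 kcal/mol to 12.6 kcal/mol.

Now we put the two transition states side by side. By bond order is meant the Wiberg bond order in the IAO basis, by charge the IAO charge, at B3LYP-D3(BJ)/def2-SVP. The acetoxy group stands on C2. The bond to look at next is C2-O9. How long is it in each member? In the optimised structures, C2-O9 at the transition state of the acetoxy member, 2.53 Å, is shorter than that bond at the transition state of the hydrogen member, 2.60 Å. We stay on the same carbon and ask what charge it carries. The charge on C2 at the transition state of the acetoxy member, 0.07 e, is more positive than that at the transition state of the hydrogen member, -0.27 e. Then we move over to C6-N3 and the remaining reacting atoms, where the two members are about the same in the C6-N3 distance, the charge on C6, the charge on N3 and the charge on O9, all at the transition state.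

Which of the two new bonds has come further in each member? C6-N3 is further along than C2-O9 at the transition state of the hydrogen member, and C6-N3 is further along than C2-O9 at the transition state of the acetoxy member. And where along the path do the two saddle points stand? The transition state is early in both members. Where does the step end once the ring has closed? For that end of the path, the reaction energy in electronic energy between the separate, relaxed molecules of the two sides at ωB97M-V/def2-TZVP//B3LYP-D3(BJ)/def2-SVP in the gas phase for the hydrogen member, -35.2 kcal/mol, is higher than that for the acetoxy member, -39.2 kcal/mol. We write one more pair of barriers on the board: the barrier in electronic energy above the separated molecules at B3LYP-D3(BJ)/def2-SVP in the gas phase for the acetoxy member, 3.1 kcal/mol, is lower than that for the hydrogen member, 4.5 kcal/mol.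

Does the C2-O9 distance at the transition state go along with the barrier in this pair?

In this pair the lower barrier in electronic energy above the separated molecules at ωB97M-V/def2-TZVP//B3LYP-D3(BJ)/def2-SVP in the gas phase goes with the shorter C2-O9 distance at the transition state.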